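In `[CH2:6]=[S+:2][O-:8].O=C(c1ccco1)[CH:4]=[CH2:7]>>O=C(c1ccco1)[C@H:4]1[O:8][S:2][CH2:6][CH2:7]1`, the alkene `[CH2:7]=[CH:4]C(=O)c1ccco1` carries a ketone at one of its reacting carbons: C4 bears the carbonyl group, whose carbon is also bonded to a furan ring, and C7 is a terminal methylene end. In the other molecule, `[CH2:6]=[S+:2][O-:8]`, C6 is a methylene end doubly bonded to S2, and S2 is bonded to O8, with a formal positive charge on S2 and a formal negative charge on O8.

The step drawn here, read from left to right, is a 1,3-dipolar cycloaddition of a sulfine (a thiocarbonyl oxide) to an alkene.

The product `O=C(c1ccco1)[C@@H:4]1[CH2:7][CH2:6][S:2][O:8]1` is a single molecule holding a saturated five-membered ring of C4, O8, S2, C6 and C7. Two bonds form on the product side: C6-C7 forms between the methylene carbon of the sulfine and the terminal alkene carbon, and O8-C4 forms between the sulfine oxygen and the carbon bearing the carbonyl group. No bond breaks as drawn. C6-S2 drops to a single bond, and C7-C4 drops to a single bond. The formal charges on S2 and O8 are gone in the product, where S2 is a neutral sulfur bonded to C6 and O8. C6 and C7 are both ring methylene groups, and C4 carries one hydrogen, O8, C7 and the carbonyl carbon, and is drawn as a stereocentre.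

The comparison is of electronic energies in the gas phase; one set of geometries, optimised at B3LYP-D3(BJ)/def2-SVP, serves both levels; a reaction energy is the difference between the separate, relaxed molecules of the two sides. At B3LYP-D3(BJ)/def2-SVP this step's reaction energy is -45.0 kcal/mol; at B3LYP-D3(BJ)/def2-TZVP it is -27.2 kcal/mol; the shift is +17.8 kcal/mol. Within the class, over 512 counted steps, the same change of level shifts the reaction energy by +18.3 kcal/mol in the median, by +17.3 kcal/mol to +19.8 kcal/mol in eight of ten; this step, one of those counted, lies inside that span. On a further step of the class, the reaction energy at B3LYP-D3(BJ)/def2-TZVP is estimated as the one at B3LYP-D3(BJ)/def2-SVP plus 18.3 kcal/mol, allowing 1.5 kcal/mol, that span's farthest reach from its median; that margin is on the change of level alone. For this step the rule yields -45.0 kcal/mol plus 18.3 kcal/mol, that is -26.7 kcal/mol; the calculation at B3LYP-D3(BJ)/def2-TZVP has -27.2 kcal/mol, a gap of 0.5 kcal/mol, inside the margin.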